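`CO[C@@H:4]1[C:5](=O)[CH:8]=[C:6]1c1ccc(C(F)(F)F)cc1`

The bonds that have to be made and broken, among the labelled atoms C4, C5, C6 and C8, can be read from the drawn reaction: `CO[C@@H:4]1[C:5](=O)[CH:8]=[C:6]1c1ccc(C(F)(F)F)cc1>>CO/[CH:4]=[C:6](\c1ccc(C(F)(F)F)cc1)[CH:8]=[C:5]=O`. The step drawn here, read from left to right, is an electrocyclic ring opening of a cyclobutenone to a vinylketene.

The reactant has a four-membered carbon ring, with C4, C5, C8 and C6 in turn around it, and all four ring atoms take part. C5 is the carbonyl carbon, with its oxygen outside the ring. C4 is the one saturated ring carbon: it is a stereocentre and bears a methoxy group and a hydrogen. C8 bears a hydrogen and is joined to C6 by the ring double bond. C6 bears a phenyl ring with a trifluoromethyl group para to the point of attachment, and its remaining ring bond runs to C4.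

One bond has to break: C5-C4 breaks, so the ring opens. The other changes lie on bonds that are already there. C5-C8 rises to a double bond, C6-C4 rises to a double bond, and C8-C6 drops to a single bond. The methoxy group, the phenyl ring and its trifluoromethyl group stay attached as they were.

The product is an open chain with two new double bonds. C5 now bears its oxygen and C8 through two double bonds, which make up the ketene unit. The stereocentre at C4 is gone: C4 now bears the methoxy group and its hydrogen, and is double-bonded to C6. As drawn, the methoxy group and the phenyl ring stand on the same side of that double bond.

Barriers from the reactant at its lowest located minimum, in electronic energy, in the gas phase, on geometries optimised at B3LYP-D3(BJ)/def2-SVP. At B3LYP/def2-SVP this step's barrier is 21.8 kcal/mol, at B3LYP-D3(BJ)/def2-SVP 21.7 kcal/mol: a move by -0.1 kcal/mol. Among the 578 steps of its class computed alike the median move is -0.5 kcal/mol; between -1.3 kcal/mol and +0.1 kcal/mol lie eight of ten: this step lies inside that span. A small median move, -0.5 kcal/mol: on a next step of this class computed alike allow for 0.8 kcal/mol around the barrier at B3LYP/def2-SVP with the median added: so near the sum came to the barrier at B3LYP-D3(BJ)/def2-SVP in eight of ten or more of these steps. For this step too the sum came within the allowance: 21.3 kcal/mol, 0.4 kcal/mol from its barrier at B3LYP-D3(BJ)/def2-SVP.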